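Where does the moving hydrogen stand at the top of this step? The step as drawn is `C[C:2]#[N+:5][CH-:9]/[C:7](C)=[C:8](/C1CC1)[CH3:1]>>C/[CH:2]=[N:5]/[CH:9]=[C:7](/C)[C:8](C1CC1)=[CH2:1]`.

The step drawn here, read from left to right, is a [1,6] shift of hydrogen from a methyl group, cis to the dipole on the far carbon of the vinyl group, to the nitrile carbon of a C-vinyl nitrile ylide, giving a 2-azatriene.

Start with what the structures show. H1 sits on C1, a methyl carbon attached to C8, and C8 also bears the cyclopropyl group. C7 bears a methyl group, and so does C2. The drawing demands that H1-C1 breaks and H1-C2 forms. Along the chain between them, C1-C8 rises to a double bond, C8-C7 drops to a single bond, C7-C9 rises to a double bond and C2-N5 drops from a triple to a double bond.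

Before any distance is trusted, is the located structure a genuine saddle point? The optimised structure has a single imaginary frequency of 1017i cm-1. How long are the two bonds to H1 there? The calculation finds lengths of 1.45 Å for H1-C2 and 1.29 Å for H1-C1 at the transition state. Those lengths need reference points, and the ends of the path supply them: an H1-C1 distance of 1.11 Å at the reactant end of the path and an H1-C2 distance of 1.11 Å at the product end of the path.

Lengths alone leave the question of progress open. Bond orders are Wiberg bond orders in the IAO basis and charges are IAO charges, at B3LYP-D3(BJ)/def2-SVP. On that footing, what do the two bonds to H1 look like at the saddle point? They stand at an H1-C2 bond order of 0.38 at the transition state and an H1-C1 bond order of 0.55. How far has each come? H1-C2 has covered 41% of the way to its product bond order, and H1-C1 has covered 42% of the way to its product bond order. H1-C1 and H1-C2 are about equally far along at the transition state.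

What about the chain between C1 and C2? The same structure has a C1-C8 bond order of 1.24 at the transition state, a C8-C7 bond order of 1.46 and a C7-C9 bond order of 1.30. Where, then, does this point lie between the two ends? The saddle point is central, and along the path the bonds change in one stage.

Does H1 cross with a changed charge? It carries 0.13 e on H1 at the reactant end of the path, against 0.12 e on H1 at the transition state.

The height remains to be established. Unless something else is named, barriers are counted from the minimum at the reactant end of the path and given in electronic energy, in the gas phase, at ωB97M-V/def2-TZVP//B3LYP-D3(BJ)/def2-SVP. The climb comes out as a barrier of 13.4 kcal/mol in electronic energy above the minimum at the reactant end of the path at ωB97M-V/def2-TZVP//B3LYP-D3(BJ)/def2-SVP in the gas phase. And where does the step end? The calculation gives a reaction energy of -26.1 kcal/mol in electronic energy between the minima at the two ends of the path at ωB97M-V/def2-TZVP//B3LYP-D3(BJ)/def2-SVP in the gas phase.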